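Start with what sits on the reacting atoms in the drawing: `[H]/[C-:7]=[N+:6]1/N(O)C[C:5]1=C>>C=[C:5]1CN(O)[N:6]=[CH:7]1`. What changes in this step is this: a carbon-carbon bond forms and a carbon-nitrogen bond breaks; the class of this step holds steps that start from one molecule, taken from a public data set and computed anew, that share one pattern of such changes with it. The sorting looks at the changing bonds and at which of them share an atom, at nothing beyond in the molecule; the members hold up to 10 non-hydrogen atoms. Which atoms do you watch? C5, N6 and C7. What does C7 carry, then? It carries one hydrogen and a formal negative charge, and a double bond joins it to N6, which holds the formal positive charge. N6 belongs to a ring. Its ring neighbours are C5 and a nitrogen that bears a hydroxyl group. And C5? It bears a methylene group outside the ring through a double bond, and a single bond joins it to a ring methylene, the carbon that links back to the hydroxyl-bearing nitrogen. Count that ring and you get four members, two nitrogens and two carbons. Where does C7 stand in the reactant? Outside the ring, attached through N6 alone. Now take the two changes. C5-N6 breaks, and C5-C7 forms in the same step. What do you get? You get a neutral molecule with a five-membered ring. C7 now stands in the ring between C5 and N6, and neither C7 nor N6 bears a formal charge. The two barriers are taken from the minimum at the reactant end of the path; one level serves throughout, B3LYP-D3(BJ)/def2-SVP in the gas phase, for geometries and harmonic frequencies too; in this class one molecule passes through the saddle point. The zero-point energy is the vibrational energy left at absolute zero; the saddle point's share less the starting point's is added to the electronic barrier. With zero-point energy the barrier of this step reads 46.3 kcal/mol, in electronic energy 47.9 kcal/mol: they differ by the correction, -1.6 kcal/mol. Four in five of 135 counted steps of the class show a correction from -2.8 kcal/mol to -1.0 kcal/mol, median -1.7 kcal/mol; this step's correction lies inside that range. A margin of 1.1 kcal/mol around the electronic barrier less 1.7 kcal/mol took in at least four in five of these steps: keep it for a further step. For this step the median correction gives 46.2 kcal/mol, the computed barrier 46.3 kcal/mol: a gap of 0.1 kcal/mol, inside the margin.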